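`[CH:8]#[CH:5].Cl[B:7](c1ccccc1)[Cl:1]`

On the left, the boron atom B7 of `Cl[B:7]([Cl:1])c1ccccc1` carries a phenyl ring and two chlorine atoms, one of which is Cl1, and in `[CH:8]#[CH:5]` the carbons C8 and C5 each carry a single hydrogen. The step as drawn is `[CH:8]#[CH:5].Cl[B:7](c1ccccc1)[Cl:1]>>Cl[B:7](c1ccccc1)/[CH:8]=[CH:5]\[Cl:1]`. As drawn, from left to right, this step is a haloboration of an alkyne, boron and the halogen adding to one side over four centres. The left side holds two separate molecules, ethyne and phenylboron dichloride; the right side holds one, `[Cl:1]/[CH:5]=[CH:8]\[B:7](Cl)c1ccccc1`, an alkene with boron on one carbon and chlorine on the other. Two bonds are new on the product side: C8-B7, which joins boron to carbon, and C5-Cl1, which joins chlorine to the other carbon of the former alkyne. One bond is gone: B7-Cl1 breaks, and Cl1 passes from B7 to C5. Between C8 and C5 the drawing has a triple bond on the left and a double bond on the right. In the product, C8 bears B7 and one hydrogen, and C5 bears Cl1 and one hydrogen. B7 is bonded to three atoms on each side of the arrow: on the right these are C8, a carbon of the phenyl ring and the unlabelled chlorine. The geometries come from B3LYP-D3(BJ)/def2-SVP and stay the same at both levels; the comparison is of electronic energies in the gas phase; each reaction energy is taken between the separate, relaxed molecules of the two sides. From M06-2X/def2-TZVP to ωB97M-V/def2-TZVP this step's reaction energy goes from -15.6 kcal/mol to -16.2 kcal/mol; the shift is -0.6 kcal/mol. Within the class, over 62 counted steps, the shift has a median of -1.2 kcal/mol, eight of ten from -1.7 kcal/mol to -0.5 kcal/mol; this step is among those counted and lies inside that span. Given a further step of the class, the reaction energy at ωB97M-V/def2-TZVP is estimated as the one at M06-2X/def2-TZVP less 1.2 kcal/mol, usually to within 0.7 kcal/mol, as far as that span reaches from the median; that margin is on the change of level alone. For this step the rule yields -15.6 kcal/mol less 1.2 kcal/mol, that is -16.8 kcal/mol, where ωB97M-V/def2-TZVP gives -16.2 kcal/mol; the two values lie 0.6 kcal/mol apart, inside the margin.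

How often such an estimate holds was counted on some computed cases of the class; for further cases it may hold less often.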